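Start with the reactant as drawn, `c1ccc(O/[CH:4]=[CH:2]/[CH2:8][O:6][CH:5]=[CH2:9])cc1`. O6 sits between two carbons. On one side is C5, double-bonded to the terminal methylene C9; on the other is the methylene C8. C8 is joined to C2, C2 is double-bonded to C4 with trans geometry, and C4 carries the phenoxy group. So C4 is the one end of the chain with a substituent on it, and C9 at the other end is a bare methylene.

Reading along the chain gives C9, C5, O6, C8, C2, C4, and joining the two ends closes a ring of six reacting atoms at the transition state. The bond changes are the same on both paths. C9-C4 forms and O6-C8 breaks. C5-O6 rises to a double bond, and so does C8-C2. C9-C5 drops to a single bond, and so does C2-C4. Written out for the chair path, the reaction is `c1ccc(O/[CH:4]=[CH:2]/[CH2:8][O:6][CH:5]=[CH2:9])cc1>>c1ccc(O[C@H:4]([CH2:9][CH:5]=[O:6])[CH:2]=[CH2:8])cc1`. The product is an aldehyde in which C4 is a stereocentre bearing the phenoxy group, a methylene C9 leading to the aldehyde carbon C5, and a vinyl group made of C2 and C8.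

The fork lies in the shape of the ring of six atoms, a chair on one path and a boat on the other. The chair path leads to `[CH2:8]=[CH:2][C@@H:4]([CH2:9][CH:5]=[O:6])Oc1ccccc1` and the boat path to `[CH2:8]=[CH:2][C@H:4]([CH2:9][CH:5]=[O:6])Oc1ccccc1`. The two drawings differ in the configuration at C4 alone: they are mirror images, and the hand drawn is arbitrary, since each path gives both enantiomers from this achiral reactant.

From the structures, the forecaster reasoned that nothing in this open-chain reactant would push it toward a boat: no ring fusion, no tether, no second substituent. The chair was expected to put the phenoxy group pseudo-equatorial and to keep the partial bonds staggered. The boat was thought to eclipse C9 and C4 and to set C5 and C2 face to face. The forecaster expected that the chair path would have the lower barrier, and it guessed a definite size for the gap.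

Unless something else is named, an energy here is an electronic energy at ωB97M-V/def2-TZVP on geometries from B3LYP-D3(BJ)/def2-SVP in the gas phase, and a barrier is counted from the reactant at its lowest located minimum. On the order of the two barriers, the blind forecast that the chair path would have the lower barrier holds: the barrier in electronic energy above the reactant at its lowest located minimum at ωB97M-V/def2-TZVP//B3LYP-D3(BJ)/def2-SVP in the gas phase on the boat path, 35.8 kcal/mol, is higher than that on the chair path, 32.3 kcal/mol. The blind forecast of 5.0 kcal/mol for the gap by which the chair path would lie below the other, both barriers taken in electronic energy above the reactant at its lowest located minimum at ωB97M-V/def2-TZVP//B3LYP-D3(BJ)/def2-SVP in the gas phase, came out 1.5 kcal/mol too large, which counts as a hit.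

Now each transition state in turn, beginning with the bonds that change. Bond orders are Wiberg bond orders in the IAO basis, at B3LYP-D3(BJ)/def2-SVP. Where on the path do the two saddle points stand? The transition state is central in both paths. On the chair path, the optimised structure has C9-C4 at 2.40 Å and O6-C8 at 2.01 Å at the chair transition state. Of the two bonds that form and break there, O6-C8 is further along than C9-C4 at the chair transition state. Turning to the boat path, the saddle point has C9-C4 at 2.49 Å and O6-C8 at 2.06 Å at the boat transition state. For the same pair of bonds, at the boat transition state, O6-C8 is further along than C9-C4.

Next, the two saddle points side by side, one question at a time. How far have the two bonds come overall? The mean share of their change in bond order that the two forming and breaking bonds have made at the boat transition state, 46%, and that at the chair transition state, 46%, are about the same. The carbon-oxygen bond that breaks can be compared directly: O6-C8 at the chair transition state, 2.01 Å, is shorter than that bond at the boat transition state, 2.06 Å. Then the synchronicity: the synchronicity at the chair transition state, 0.64, is larger than that at the boat transition state, 0.58.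

Energies next. The chair path is favoured over the boat path, of the paths computed, and the barrier in electronic energy above the reactant at its lowest located minimum at ωB97M-V/def2-TZVP//B3LYP-D3(BJ)/def2-SVP in the gas phase of the chair path lies 3.5 kcal/mol below that of the boat path. The product side gives each path its other energy: the reaction energy in electronic energy between the separate, relaxed molecules of the two sides at ωB97M-V/def2-TZVP//B3LYP-D3(BJ)/def2-SVP in the gas phase on the boat path, -16.8 kcal/mol, and that on the chair path, -16.8 kcal/mol, are about the same. As a second pair of barriers, the barrier in electronic energy above the reactant at its lowest located minimum at B3LYP-D3(BJ)/def2-SVP in the gas phase on the boat path, 29.4 kcal/mol, is higher than that on the chair path, 26.7 kcal/mol.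

Does the C9-C4 distance at the transition state go along with the barrier?

In this pair the lower barrier in electronic energy above the reactant at its lowest located minimum at ωB97M-V/def2-TZVP//B3LYP-D3(BJ)/def2-SVP in the gas phase goes with the shorter C9-C4 distance at the transition state.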